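The six-membered ring of `COC(=O)[c:6]1[n:1][n:11][cH:8][n:7][n:3]1` carries the ester group on C6 and a hydrogen on C8, and each of these two carbons stands between two ring nitrogens: N1 and N3 beside C6, N7 and N11 beside C8. The partner, `[CH:5]#[CH:10]`, is acetylene, with one hydrogen on each of C5 and C10. The reaction as drawn is `COC(=O)[c:6]1[n:1][n:11][cH:8][n:7][n:3]1.[CH:5]#[CH:10]>>COC(=O)[C@@:6]12[N:1]=[N:11][C@@H:8]([N:7]=[N:3]1)[CH:10]=[CH:5]2`. The step drawn here, read from left to right, is a Diels-Alder reaction of an azine with an alkyne. Two bonds form, C6-C5 and C8-C10, and they join the two alkyne carbons to the two ring carbons that face each other across the azine. C5-C10 is a triple bond in the alkyne and a double bond in the product. C6-N1, C6-N3, N7-C8 and N11-C8 drop to single bonds, while N1-N11 and N3-N7 rise to double bonds. The product, `COC(=O)[C@:6]12[CH:5]=[CH:10][C@H:8]([N:7]=[N:3]1)[N:11]=[N:1]2`, is bicyclic, with three bridges of two atoms each between C6 and C8. C6 now bears the ester group, N1, N3 and C5; C8 bears its hydrogen, N7, N11 and C10. Both barriers are electronic energies in the gas phase, counted from the separated molecules, on geometries from B3LYP-D3(BJ)/def2-SVP. This step's barrier reads 17.3 kcal/mol at B3LYP/def2-SVP and 10.5 kcal/mol at B3LYP-D3(BJ)/def2-SVP, a move by -6.8 kcal/mol. Computed alike, 182 steps of its class show a median move of -9.1 kcal/mol; eight of ten moves range from -10.9 kcal/mol to -7.2 kcal/mol: this step lies over the upper end of that span. What carries over to a next step computed alike is the barrier at B3LYP/def2-SVP plus the class's median, with an allowance of 1.9 kcal/mol, as an estimate of the barrier at B3LYP-D3(BJ)/def2-SVP: among the steps counted the allowance covered eight of ten or more. Left as it stands, this step's 17.3 kcal/mol at B3LYP/def2-SVP lies 6.8 kcal/mol from its barrier at B3LYP-D3(BJ)/def2-SVP; once the median is added the distance is 2.3 kcal/mol (the sum: 8.2 kcal/mol): outside the allowance. This step is itself among the 182 steps counted.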